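The forecaster's first thought on seeing `C[C@@H](C#N)[C@@H:5](C)[OH:6]` would be a crowded little ring of reacting atoms. We read the same thing off the drawing. C5 carries H5, a methyl group, the hydroxyl oxygen O6 and the neighbouring carbon that bears the cyano group. O6 carries H6. In the products `C[C:5](=[O:6])[C@@H](C)C#N` and `[H][H]` the two hydrogens have left as a pair. C5-H5 breaks, O6-H6 breaks, H5-H6 forms, and C5-O6 rises to a double bond. The reacting atoms C5, H5, H6 and O6 close a ring of four atoms at the transition state.

Let us retell the reasoning before we look at anything computed. The forecaster reasoned that orbital overlap in such a four-centre arrangement would be poor. It reasoned that the two hydrogens would have to come within bonding distance while their old bonds were still largely there. The barrier was therefore expected to be typical of this demanding class of eliminations. The forecaster thought the methyl group on C5 would push the barrier down by donating to the developing carbonyl. The forecaster thought the cyano-bearing carbon would push it back up, and it reasoned that the two effects would largely cancel. For the geometry, the forecaster argued that H5-H6 should already be fairly short since forming that bond would supply the driving force. O6-H6 was expected to be stretched beyond its normal length. The forecaster judged the transition state to be late, since it thought the products would lie above the reactant and bond breaking would dominate the geometry.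

Now we turn to the optimised saddle point, and we begin with the new bond between the hydrogens. The calculation finds H5-H6 measuring 1.01 Å at the transition state, against H5-H6 measuring 0.76 Å at the product end of the path. On that distance, the blind forecast of 1.00 Å for H5-H6 at the transition state came out 0.01 Å too short, which counts as a hit.

Next we ask about the hydroxyl bond. It starts as O6-H6 measuring 0.97 Å at the reactant end of the path, and at the saddle point we have O6-H6 measuring 1.37 Å at the transition state. The forecast of 1.30 Å for O6-H6 came out 0.07 Å too short, which counts as a hit.

For completeness we write the third bond on the board as well: C5-H5 measuring 1.11 Å at the reactant end of the path and C5-H5 measuring 1.49 Å at the transition state.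

How far has each bond come in terms of bonding? A word on definitions: bond orders are Wiberg bond orders in the IAO basis and charges are IAO charges, at B3LYP-D3(BJ)/def2-SVP. Going round the ring, H5-H6 has covered 27% of the way to its product bond order at the transition state, and C5-H5 has covered 60% of the way to its product bond order. For the hydroxyl bond, O6-H6 has covered 78% of the way to its product bond order. The carbonyl side of the ring shows C5-O6 with a bond order of 1.15. In the computed bond orders, on average the three forming and breaking bonds stand at 55% of their change in bond order. As to where the saddle point lies on the path, the blind forecast that the transition state would be late does not hold: this is a central transition state.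

That leaves the height of the climb. Our convention for energies: the level is ωB97M-V/def2-TZVP//B3LYP-D3(BJ)/def2-SVP in the gas phase and the energies are given in electronic energy, unless something else is named; a barrier is counted from the minimum at the reactant end of the path. The two ends of the path are separated by a 21.0 kcal/mol reaction energy in electronic energy between the minima at the two ends of the path at ωB97M-V/def2-TZVP//B3LYP-D3(BJ)/def2-SVP in the gas phase. Across the three methods we have, the barrier in electronic energy above the minimum at the reactant end of the path in the gas phase, always with the saddle point and the minima on both sides as optimised at B3LYP-D3(BJ)/def2-SVP, comes to 85.9 kcal/mol at B3LYP-D3(BJ)/def2-SVP, 89.7 kcal/mol at M06-2X/def2-TZVP and 88.2 kcal/mol at ωB97M-V/def2-TZVP. For the height, then, the blind forecast of 82.0 kcal/mol for the barrier in electronic energy above the minimum at the reactant end of the path at ωB97M-V/def2-TZVP//B3LYP-D3(BJ)/def2-SVP in the gas phase came out 6.2 kcal/mol too low.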